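`CN(C)C(=O)[CH:3]=[N+:5]=[N-:9].C[C:2]#[C:4]Br>>CN(C)C(=O)[C@H:3]1[N:5]=[N:9][C:4](Br)=[C:2]1C`

`COC(=O)[CH:3]=[N+:5]=[N-:9].C[C:2]#[C:4]Br>>COC(=O)[C@@H:3]1[N:5]=[N:9][C:4](Br)=[C:2]1C`

The pair shown is made of two reactions of a single class: from left to right as drawn, a 1,3-dipolar cycloaddition of a diazo compound to an alkyne each time.

The single change between the two structures is the group on C3: a dimethylcarbamoyl group in the dimethylcarbamoyl member, a methoxycarbonyl group in the methoxycarbonyl member. On the left-hand side of each reaction stand two separate molecules. One is the diazo compound, C3 double-bonded to N5 and N5 to N9, with a positive formal charge on N5 and a negative one on N9. The other is the alkyne, with a triple bond C2-C4, a methyl group on C2 and a bromine on C4. On the right-hand side stands one molecule, a ring of five atoms: C3, N5, N9, C4, C2. Two bonds are new there, C3-C2 and N9-C4. C3-N5 is single on that side, C2-C4 is double, and the formal charges on N5 and N9 are gone. In both members the changed group sits directly on C3, one of the atoms whose bonds change: the diazo carbon on the left, the ring carbon between N5 and C2 on the right. Its carbonyl carbon is the atom bonded to C3; the amide nitrogen of one member and the methoxy oxygen of the other are one atom further off.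

A reaction energy is, for both members, the difference between the separate, relaxed molecules of the two sides, left-hand side subtracted from right-hand side; what is compared throughout is the electronic reaction energy at B3LYP-D3(BJ)/def2-SVP; the same structures, those optimised in the gas phase, are used in both media; lower means more negative or less positive, and a lower member is named only where the two differ by more than 1.0 kcal/mol.

In the gas phase, -53.5 kcal/mol is computed as the reaction energy of the dimethylcarbamoyl member, -48.8 kcal/mol as that of the methoxycarbonyl member; the difference comes to 4.7 kcal/mol, and the lower value belongs to the dimethylcarbamoyl member.

The dimethylcarbamoyl member's reaction energy in a conductor-like polarizable continuum model of toluene amounts to -53.1 kcal/mol, the methoxycarbonyl member's to -49.4 kcal/mol: a difference of 3.7 kcal/mol, and the dimethylcarbamoyl member lies lower.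

Run the methoxycarbonyl member's reaction forwards and the dimethylcarbamoyl member's backwards, on paper: the energy of that exchange is the methoxycarbonyl member's reaction energy less the dimethylcarbamoyl member's.

Putting the conductor-like model of toluene in place of the gas phase shifts the dimethylcarbamoyl member's reaction energy by +0.4 kcal/mol and the methoxycarbonyl member's by -0.6 kcal/mol; the difference reads +4.7 kcal/mol in the gas phase and +3.7 kcal/mol in the conductor-like model of toluene and so changes by 1.0 kcal/mol.

For 329 pairs from 315 reactions of the class, signs aside, the median is 0.5 kcal/mol for a reaction energy's shift and 0.3 kcal/mol for a difference's change, and 0.8 kcal/mol bounds the change in eight pairs out of ten; ranking is possible in the gas phase for 261 pairs: in the conductor-like model of toluene the ranking comes out the same in 241, opposite in none, too close to call in 20; this pair is part of that count.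

For one more pair from the class, the difference in the gas phase is kept as the estimate in the conductor-like model of toluene, with 0.8 kcal/mol either way covering eight cases out of ten; in 241 of the 261 ranked pairs the lower member stays the same; one reaction energy alone shifts by 0.5 kcal/mol in the median, more than the 0.3 kcal/mol of a difference but short of double; the counts compare one setting with the other and give no verdict on the continuum model.

Held against that rule, this pair's difference changes by 1.0 kcal/mol, outside the rule's 0.8 kcal/mol; the ranking is the same both times: the dimethylcarbamoyl member lies lower in the gas phase and in the conductor-like model of toluene.

How often such an estimate holds was counted on some computed cases of the class; for further cases it may hold less often.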